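`CC(C)C[C:9](=O)[O:1]/[C:8](C)=[N:3]/C>>CC(C)C[C:9](=O)[N:3](C)[C:8](C)=[O:1]`

`COc1ccc([C:9](=O)[O:1]/[C:8](C)=[N:3]/C)cc1>>COc1ccc([C:9](=O)[N:3](C)[C:8](C)=[O:1])cc1`

As drawn, from left to right, either reaction is a Mumm rearrangement.

Both members share one reacting core. In each reactant, C9 is a carbonyl carbon with a single bond to O1; O1 is bonded to C8; C8 carries a methyl group and a double bond to N3; and N3 carries a methyl group. The acyl group that contains C9 thus stands on O1, and N3 carries no acyl group. In both reactions the bond N3-C9 forms and the bond O1-C9 breaks. C8-N3 drops to a single bond, and C8-O1 rises to a double bond. The acyl group therefore changes its place from O1 to N3, and O1 stays bonded to C8. The one group that differs is the group on C9. In the isobutyl member, C9 is bonded to the methylene carbon of an isobutyl group, whose branching carbon carries two methyl groups. In the 4-methoxyphenyl member, C9 is bonded to a carbon of a benzene ring, and a methoxy group stands on the ring carbon opposite. In either member the group thus sits directly on C9, an atom that gains one bond and loses another. Each product has N3 bonded to its methyl group, to C8 and to C9, and both C8 and C9 are carbonyl carbons. The isobutyl member gives the product with the isobutyl group on C9, the 4-methoxyphenyl member the product with the 4-methoxyphenyl group on C9.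

Every barrier below is an electronic energy at B3LYP-D3(BJ)/def2-SVP; each structure is the one optimised in the gas phase, with the solvent model added by a single-point calculation; at 1.0 kcal/mol or less a gap counts as too close to call; for either member a barrier is the height above the reactant at its lowest located minimum.

For the isobutyl member the barrier in the gas phase is 18.7 kcal/mol, for the 4-methoxyphenyl member it is 21.9 kcal/mol: the two lie 3.2 kcal/mol apart, and the isobutyl member has the lower barrier.

In a conductor-like polarizable continuum model of toluene the calculation gives 18.1 kcal/mol for the isobutyl member and 21.1 kcal/mol for the 4-methoxyphenyl member; the isobutyl member's is the lower by 3.0 kcal/mol.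

The barriers move by -0.6 kcal/mol for the isobutyl member and by -0.8 kcal/mol for the 4-methoxyphenyl member between the gas phase and the conductor-like model of toluene; the 4-methoxyphenyl member's barrier less the isobutyl member's makes a gap of +3.2 kcal/mol before the change and of +3.0 kcal/mol after, a move of 0.2 kcal/mol.

Over 136 counted pairs, made of 109 reactions of this class, barriers move by 0.3 kcal/mol in the median, gaps by 0.3 kcal/mol, each taken without its sign; in eight of ten pairs the gap moves by 0.5 kcal/mol at most; where the gap is called in the gas phase, in 70 pairs, the order holds in the conductor-like model of toluene in 61, turns in none and is too close to call in 9; this pair is among those counted.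

With a further pair of the class in view, what the gap is in the gas phase serves as the estimate in the conductor-like model of toluene, and eight of ten stay within 0.5 kcal/mol of that; the barriers themselves move no further in this class: 0.3 kcal/mol in the median against 0.3 kcal/mol; the 0.5 kcal/mol comes from the spread of the gaps' moves and says nothing of the error of the continuum model.

This pair's gap moves by 0.2 kcal/mol, within the allowance of 0.5 kcal/mol; the pair's order holds: the isobutyl member has the lower barrier in the gas phase and in the conductor-like model of toluene.

How often such an estimate holds was counted on some computed cases of the class; for further cases it may hold less often.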